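In `COC(=O)C[N+:9](=[CH2:7])[O-:3].C/[CH:6]=[CH:2]/C=O>>COC(=O)C[N:9]1[CH2:7][C@@H:6](C)[C@H:2](C=O)[O:3]1` the bonds to be made are C7-C6 and O3-C2, and C7-N9 and C6-C2 each drop to a single bond. As drawn, from left to right, this step is a 1,3-dipolar cycloaddition of a nitrone to an alkene. The nitrone has a methylene end, C7, joined by a double bond to N9. N9 bears the formal positive charge, O3 bears the formal negative charge, and the third group on N9 is a methylene carrying a methyl ester. In the alkene, C6 and C2 are joined by a double bond, trans as drawn; C6 bears a methyl group and one hydrogen, C2 a formyl group and one hydrogen. The product has a new five-membered ring, made of N9, C7, C6, C2 and O3, and no formal charges. C7 is now a ring methylene, N9 is a neutral ring nitrogen with the ester side chain, and C6 and C2 are stereocentres bearing the methyl and the formyl group. At the saddle point the reacting atoms form a ring of five atoms. Its shape is exo, with formyl as the reference group, and s-cis: the carbonyl oxygen stands on the same side of its bond to C2 as the double bond C6-C2. Both barriers count from the separated molecules, at B3LYP-D3(BJ)/def2-SVP, with geometries and harmonic frequencies of that level, as ideal gases at 298.15 K and 1 atm each; in this class two molecules meet at the saddle point. To the electronic barrier are added the changes in zero-point energy and thermal enthalpy and the entropy term, which is minus the temperature times the change in entropy. For this step the calculation gives 2.9 kcal/mol in electronic energy and 17.6 kcal/mol in free energy: its correction is +14.7 kcal/mol. Taken alone the entropy term amounts to +13.6 kcal/mol; joining two freely moving molecules into one unit at the saddle point trades translation and rotation for vibration. Among 318 steps of this class the correction runs from +13.6 kcal/mol to +15.5 kcal/mol in four cases of five, with +14.6 kcal/mol as its median; the step told here lies inside that range. The rule to carry over: electronic barrier plus 14.6 kcal/mol gives the barrier in free energy, within 1.0 kcal/mol for at least four in five counted steps. This step's own sum, 17.5 kcal/mol, misses the computed 17.6 kcal/mol by 0.1 kcal/mol: inside the margin. On the same geometries the more reliable ωB97M-V/def2-TZVP gives this step an electronic barrier of 10.4 kcal/mol.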